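The question is which bonds change in `C=[C:9](C)[C:2](=O)O.C[NH:4]C>>C[N:4](C)[C:2](=O)O.C=[CH:9]C`, how far its barrier differs between two kinds of calculation on one set of geometries, and what allowance that leaves for a next step of its class. The class of this step gathers steps that start from two molecules, drawn from a public data set and recomputed alike, in each of which, as here, a carbon-hydrogen bond forms, a carbon-nitrogen bond forms, a carbon-carbon bond breaks and a hydrogen-nitrogen bond breaks. The class takes in which changing bonds share an atom and leaves out all else in a structure; in size the members go up to 10 non-hydrogen atoms. H4-C9 forms and N4-C2 forms; N4-H4 breaks and C2-C9 breaks. The acid `C=[C:9](C)[C:2](=O)O` is methacrylic acid. Its carboxyl carbon C2 bears a carbonyl oxygen, a hydroxyl group and a single bond to C9. C9 is an alkene carbon: beside C2 it bears a methyl group and a double bond to a methylene end. The partner `C[NH:4]C` is dimethylamine, a secondary amine whose N4 bears two methyl groups and H4. At the saddle point the reacting atoms form a ring of four atoms, running N4, H4, C9, C2. The new bonds give dimethylcarbamic acid `C[N:4](C)[C:2](=O)O`, in which N4 now bears C2 in place of H4, and propene `C=[CH:9]C`, in which C9 now bears the former H4 in place of C2. Gas phase, electronic energies, barriers from the separated molecules; the geometries come from B3LYP-D3(BJ)/def2-SVP. 61.1 kcal/mol at B3LYP-D3(BJ)/def2-SVP, 67.0 kcal/mol at ωB97M-V/def2-TZVP: this step's barrier moves by +5.9 kcal/mol between the two. For that change the class's median is +7.3 kcal/mol over 90 steps computed alike; eight of ten lie between +3.6 kcal/mol and +8.7 kcal/mol; this step lies inside that span. Take the barrier at B3LYP-D3(BJ)/def2-SVP of a next step computed alike and add the median of its class; the barrier at ωB97M-V/def2-TZVP should lie within 3.7 kcal/mol of that: eight of ten or more of the counted steps lay inside. Left as it stands, this step's 61.1 kcal/mol at B3LYP-D3(BJ)/def2-SVP lies 5.9 kcal/mol from its barrier at ωB97M-V/def2-TZVP; the sum with the median, 68.4 kcal/mol, is 1.4 kcal/mol off, within the allowance. The 90 steps counted include this step.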